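The forecaster thought of dinitrogen on seeing `[NH:6]=[NH:9].Fc1cc(F)cc([CH:2]=[O:7])c1>>Fc1cc(F)cc([CH2:2][OH:7])c1.[N:6]#[N:9]`. The step drawn here, read from left to right, is a transfer of two hydrogens from cis-diimide to a carbonyl group. Partner A is `[NH:6]=[NH:9]`, which bears H6, H9, N6 and N9, and partner B is `[O:7]=[CH:2]c1cc(F)cc(F)c1`, which bears C2 and O7. Read off the drawing, H6 moves from N6 to C2, and H9 moves from N9 to O7. H6-C2 forms and H9-O7 forms; H6-N6 breaks and N9-H9 breaks.

What can be foreseen from the structures alone? The forecaster reasoned that the new triple bond would bring a large driving force and that the step should be strongly exothermic. It reasoned that such a driving force should push the transition state toward the early side. The forecaster pictured H9 as a proton crossing to a lone pair on the oxygen, and it expected H6 to reach C2 in a more hydride-like way. It reasoned that H9 should sit in mid-transfer at the saddle point, with H9-O7 and N9-H9 equally long. The forecaster concluded that bonding so partly developed and so uneven should make the transition state central overall. How high should the climb be? The forecaster judged that a carbonyl group should resist this transfer more than an alkene would, on account of a polarity mismatch. It thought that the two ring fluorines should ease the attack on C2 slightly.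

Now the calculation, one question at a time. What has to be known to begin with? The position of each hydrogen. Start with the hydrogen on N9: the calculation has an N9-H9 distance of 1.06 Å at the reactant end of the path and an N9-H9 distance of 1.15 Å at the transition state. The forecast of 1.25 Å for N9-H9 came out 0.10 Å too long, which counts as a hit. And how close has that hydrogen come to the oxygen? The optimised structures have an H9-O7 distance of 0.97 Å at the product end of the path and an H9-O7 distance of 1.39 Å at the transition state. The forecast of 1.25 Å for H9-O7 came out 0.14 Å too short.

What of the other hydrogen? Its distances to N6 are an H6-N6 distance of 1.07 Å at the reactant end of the path and an H6-N6 distance of 1.15 Å at the transition state. Its contact with carbon at the saddle point comes to an H6-C2 distance of 1.62 Å. H6-N6 at the transition state, 1.15 Å, and N9-H9, 1.15 Å, are about the same.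

Distances leave a question open, and answering it takes a measure of bonding: by bond order is meant the Wiberg bond order in the IAO basis, by charge the IAO charge, at B3LYP-D3(BJ)/def2-SVP. The bond order of H9-O7 at the transition state, 0.27, is larger than that of H6-C2, 0.21. The two bonds that must break stand at an H6-N6 bond order of 0.68 at the transition state and an N9-H9 bond order of 0.63. The heavy atoms are on the move as well, with an N6-N9 bond order of 2.22 and a C2-O7 bond order of 1.48. How far along does that put the step? The four forming and breaking bonds have made 21% of their change in bond order on average. The blind forecast that the transition state would be central does not hold: this is an early transition state.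

Does charge pass between the partners on the way there? Partner A has given up 0.21 e of charge at the transition state, and partner B has taken up 0.21 e of charge at the transition state. Does anything stand between the two ends? The path runs in one stage.

What remains is the energy, and that needs a convention: the level is ωB97M-V/def2-TZVP//B3LYP-D3(BJ)/def2-SVP in the gas phase and the energies are given in electronic energy, unless something else is named; a barrier is counted from the complex of the two partners. What does it cost to bring the partners into shape? The electronic distortion energy of partner A at B3LYP-D3(BJ)/def2-SVP in the gas phase, 9.2 kcal/mol, is larger than that of partner B, 4.9 kcal/mol. Against that cost stands an electronic interaction energy of -21.1 kcal/mol between the two distorted partners at the transition state at B3LYP-D3(BJ)/def2-SVP in the gas phase. Between the two ends of the path the calculation places a -68.0 kcal/mol reaction energy in electronic energy between the minima at the two ends of the path at ωB97M-V/def2-TZVP//B3LYP-D3(BJ)/def2-SVP in the gas phase. How high is the barrier itself? With the saddle point and the minima on both sides kept as optimised at B3LYP-D3(BJ)/def2-SVP, the barrier in electronic energy above the complex of the two partners in the gas phase comes to 1.5 kcal/mol at B3LYP-D3(BJ)/def2-SVP, 2.9 kcal/mol at B3LYP-D3(BJ)/def2-TZVP, 4.0 kcal/mol at M06-2X/6-311+G(d,p), 5.3 kcal/mol at ωB97X-D/6-311+G(d,p) and 5.6 kcal/mol at ωB97M-V/def2-TZVP. The blind forecast of 22.0 kcal/mol for the barrier in electronic energy above the complex of the two partners at ωB97M-V/def2-TZVP//B3LYP-D3(BJ)/def2-SVP in the gas phase came out 16.4 kcal/mol too high.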